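The diazo compound `COC(=O)[CH:9]=[N+:4]=[N-:1]` carries an ester group on C9, the carbon that is to bond to the alkyne. The alkyne `FC(F)[C:6]#[CH:7]` carries a difluoromethyl group on C6, and C7 holds a hydrogen. In the oxazol-2-yl member the alkyne is `c1coc([C:6]#[CH:7])n1`, with an oxazol-2-yl ring on that same C6. The reaction as drawn is `COC(=O)[CH:9]=[N+:4]=[N-:1].FC(F)[C:6]#[CH:7]>>COC(=O)[C@@H:9]1[N:4]=[N:1][CH:7]=[C:6]1C(F)F`: C9-C6 and N1-C7 form, and a ring of five atoms closes. The one change sits directly on C6, an atom that takes on a new bond.

What should the group on C6 do? The forecaster reasoned that the difluoromethyl group would pull electron density from C6 through the bond framework. The forecaster took that to make C6 the more electrophilic alkyne carbon, which is probably mistaken, as a fluoroalkyl group usually makes the far carbon, here C7, the more electrophilic one. C9 was thought to be the nucleophilic end of the dipole, and the forecaster argued that the assumed polarization would suit the path. The oxazol-2-yl ring would lower the empty orbital of the alkyne by conjugation, but it should place the electrophilic character on C7. The forecaster concluded that C9 would then meet the less electrophilic carbon, and that the general lowering of the orbital would make up part of this mismatch. The forecaster expected the difluoromethyl member to have the lower barrier, and it guessed at the size of the gap as well.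

Energies are given in electronic energy at ωB97M-V/def2-TZVP//B3LYP-D3(BJ)/def2-SVP in the gas phase, unless something else is named, and a barrier is counted from the separated molecules. Now the two barriers: the blind forecast that the difluoromethyl member would have the lower barrier holds: the barrier in electronic energy above the separated molecules at ωB97M-V/def2-TZVP//B3LYP-D3(BJ)/def2-SVP in the gas phase for the difluoromethyl member, 16.0 kcal/mol, is lower than that for the oxazol-2-yl member, 17.4 kcal/mol. The blind forecast of 1.5 kcal/mol for the gap by which the difluoromethyl member would lie below the other, both barriers taken in electronic energy above the separated molecules at ωB97M-V/def2-TZVP//B3LYP-D3(BJ)/def2-SVP in the gas phase, came out 0.1 kcal/mol too large, which counts as a hit. In the calculation, the barrier in electronic energy above the separated molecules at ωB97M-V/def2-TZVP//B3LYP-D3(BJ)/def2-SVP in the gas phase of the difluoromethyl member lies 1.4 kcal/mol below that of the oxazol-2-yl member.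

What do the two transition states look like? In each, the reacting atoms form a ring of five atoms. The bond that ends on the substituted carbon is C9-C6. In the optimised structures, C9-C6 at the transition state of the oxazol-2-yl member, 2.26 Å, is longer than that bond at the transition state of the difluoromethyl member, 2.22 Å. The other new bond closes on C7, at the hydrogen end of the alkyne. Here N1-C7 at the transition state of the difluoromethyl member, 2.25 Å, is longer than that bond at the transition state of the oxazol-2-yl member, 2.19 Å.

How far has each new bond come? The bond orders are of Wiberg's kind, in the IAO basis, at B3LYP-D3(BJ)/def2-SVP. The two members are about the same in the share of its change in bond order that C9-C6 has made and the share of its change in bond order that N1-C7 has made, all at the transition state. For the place of the saddle point along the path, the transition state is early in both members.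

Where does the step end? The difluoromethyl member ends in `COC(=O)[C@@H]1N=NC=C1C(F)F` and the oxazol-2-yl member in `COC(=O)[C@H]1N=NC=C1c1ncco1`. The reaction energy in electronic energy between the separate, relaxed molecules of the two sides at ωB97M-V/def2-TZVP//B3LYP-D3(BJ)/def2-SVP in the gas phase for the oxazol-2-yl member, -52.8 kcal/mol, and that for the difluoromethyl member, -52.2 kcal/mol, are about the same.

Does the distance of either new bond at the transition state go along with the barrier here?

In this pair the lower barrier in electronic energy above the separated molecules at ωB97M-V/def2-TZVP//B3LYP-D3(BJ)/def2-SVP in the gas phase goes with the longer N1-C7 distance at the transition state.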